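What barrier does this step face, `CN(C)C(=O)c1ccc[n:6]c1.C=C[CH2:4][Cl:2]>>C=C[CH2:4][n+:6]1cccc(C(=O)N(C)C)c1.[Cl-:2]`, and what does its transition state look like?

The forecaster reasoned from the structures alone that charge would separate along the path and that the polar medium would ease the emerging ion pair. Before we follow that thought further, let us read the drawing slowly. The step drawn here, read from left to right, is a Menshutkin-type alkylation of an azine at nitrogen by an alkyl halide. Partner A is `CN(C)C(=O)c1ccc[n:6]c1`, which bears N6, and partner B is `C=C[CH2:4][Cl:2]`, which bears Cl2 and C4. N6 sits in a six-membered ring, and the dimethylamide group stands on the ring carbon next but one to N6. Partner B is a chain of three carbons with a terminal double bond. C4 is the methylene carbon at its other end, joined to the vinyl group and to Cl2. Two bonds change: N6-C4 forms and C4-Cl2 breaks. On the right of the arrow, N6 carries C4 and a formal positive charge, and Cl2 stands alone as chloride.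

What did the forecaster make of these groups? The forecaster reasoned that the dimethylamide group would draw electron density away from N6 and make it a weaker nucleophile, which would push the barrier up. The forecaster argued that the vinyl group next to C4 should stabilise the developing positive character at that carbon, and that this should lower the barrier relative to a simple alkyl chloride. The forecaster concluded that the deactivated ring would add to the barrier of a reaction that should be neither fast nor prohibitively slow. For the geometry, one would expect C4-Cl2 to be stretched well beyond its normal length and N6-C4 to be still long. The forecaster judged that charge separation would be incomplete at the transition state and that this transition state would be central.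

Now to the calculation, one item at a time, beginning with the geometry. The saddle point carries a single imaginary frequency of 328i cm-1. The path opens with a C4-Cl2 distance of 1.85 Å at the reactant end of the path. At the saddle point itself, the computed geometry has an N6-C4 distance of 2.30 Å at the transition state. The forecast of 2.10 Å for N6-C4 is 0.20 Å shorter than the calculated value. The bond to Cl2 stands at a C4-Cl2 distance of 2.39 Å; as for that length, the forecast of 2.40 Å for C4-Cl2 is 0.01 Å longer than the calculated value and counts as a hit. The path ends with an N6-C4 distance of 1.49 Å at the product end of the path.

For the next question, by bond order is meant the Wiberg bond order in the IAO basis, by charge the IAO charge, at B3LYP-D3(BJ)/ma-def2-SVP (with p functions on hydrogen). How far have the two bonds come at the saddle point? The structure there holds an N6-C4 bond order of 0.24 at the transition state and a C4-Cl2 bond order of 0.42. N6-C4 has made 26% of its change in bond order, and C4-Cl2 has made 55% of its change in bond order. The two forming and breaking bonds have made 41% of their change in bond order on average. The blind forecast that the transition state would be central holds: the transition state is central. On the sequence, at the transition state, C4-Cl2 is further along than N6-C4, and along the path C4-Cl2 changes before N6-C4. Along the path the bonds change in one stage. Both bonds take part in the vibration that crosses the saddle point, where N6-C4 makes up 46% of the stretching of the two forming and breaking bonds in the imaginary mode and C4-Cl2 makes up 54% of the stretching of the two forming and breaking bonds in the imaginary mode.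

The charges on the three reacting atoms come next. N6 goes from a charge of -0.32 e on N6 at the reactant end of the path to a charge of -0.20 e on N6 at the transition state. C4 goes from a charge of -0.20 e on C4 at the reactant end of the path to a charge of -0.07 e on C4 at the transition state. Cl2 goes from a charge of -0.19 e on Cl2 at the reactant end of the path to a charge of -0.65 e on Cl2 at the transition state.

That leaves the energies, the part of your question we have kept for the end. Energies are given in free energy (low modes after Grimme, 1 atm) at ωB97M-V/def2-TZVP//B3LYP-D3(BJ)/ma-def2-SVP (with p functions on hydrogen) in a conductor-like polarizable continuum model of acetonitrile, unless something else is named, and a barrier is counted from the separated molecules; the geometries were optimised in that medium too. The separate partners offer their frontier orbitals, with the HOMO of partner A at -7.0 eV at B3LYP-D3(BJ)/ma-def2-SVP (with p functions on hydrogen) and the LUMO of partner B at -1.0 eV at B3LYP-D3(BJ)/ma-def2-SVP (with p functions on hydrogen). The gap from the HOMO of partner A to the LUMO of partner B at B3LYP-D3(BJ)/ma-def2-SVP (with p functions on hydrogen), 6.0 eV, and the gap from the HOMO of partner B to the LUMO of partner A at B3LYP-D3(BJ)/ma-def2-SVP (with p functions on hydrogen), 6.2 eV, are about the same. What does it cost to bring each partner into its saddle-point shape? The electronic distortion energy of partner B at B3LYP-D3(BJ)/ma-def2-SVP (with p functions on hydrogen) in a conductor-like polarizable continuum model of acetonitrile, 15.7 kcal/mol, is larger than that of partner A, 0.3 kcal/mol. The 0.3 kcal/mol of electronic energy to distort partner A, the 15.7 kcal/mol of electronic energy to distort partner B and the electronic interaction energy of -8.0 kcal/mol between them add up to the barrier of 8.0 kcal/mol in electronic energy above the separated molecules at B3LYP-D3(BJ)/ma-def2-SVP (with p functions on hydrogen) in a conductor-like polarizable continuum model of acetonitrile. For the step from one side of the arrow to the other, the calculation has a reaction energy of -1.8 kcal/mol in free energy (low modes after Grimme, 1 atm) between the separate, relaxed molecules of the two sides at ωB97M-V/def2-TZVP//B3LYP-D3(BJ)/ma-def2-SVP (with p functions on hydrogen) in a conductor-like polarizable continuum model of acetonitrile. The climb you asked about is a barrier of 29.8 kcal/mol in free energy (low modes after Grimme, 1 atm) above the separated molecules at ωB97M-V/def2-TZVP//B3LYP-D3(BJ)/ma-def2-SVP (with p functions on hydrogen) in a conductor-like polarizable continuum model of acetonitrile. The blind forecast of 22.0 kcal/mol for the barrier in free energy (low modes after Grimme, 1 atm) above the separated molecules at ωB97M-V/def2-TZVP//B3LYP-D3(BJ)/ma-def2-SVP (with p functions on hydrogen) in a conductor-like polarizable continuum model of acetonitrile lies 7.8 kcal/mol under the calculated value.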